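Consider the two partners as drawn, `Br[C:6](=[CH2:9])[CH:3]=[O:8]` and `C/[CH:4]=[CH:1]/Sc1ccccc1`. In the aldehyde, C6 carries a bromine atom and stands between the methylene carbon C9 and the carbonyl carbon C3, which is double-bonded to O8. In the alkene, C4 carries a methyl group, and its neighbour C1 carries a sulfur atom bearing a phenyl ring. The step as a whole is `Br[C:6](=[CH2:9])[CH:3]=[O:8].C/[CH:4]=[CH:1]/Sc1ccccc1>>C[C@@H:4]1[CH2:9][C:6](Br)=[CH:3][O:8][C@H:1]1Sc1ccccc1`. Two bonds form, C9-C4 and O8-C1. C6-C3 rises to a double bond, while C9-C6, C3-O8 and C4-C1 each drop to a single bond.

The step drawn here, read from left to right, is a hetero-Diels-Alder reaction of a heterodiene with an alkene.

The group on the alkene carbon without the donor sits under the heterodiene's two inner atoms, and the donor group on the alkene points away from them.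

The forecaster reasoned, mistakenly, that the sulfur lone pair would make C1 the nucleophilic end of the alkene; in a vinyl sulfide that end is the far carbon, here C4. It expected O8 to be the natural partner of C1, so O8-C1 should change ahead of C9-C4. The forecaster concluded that no intermediate would appear and that the path should pass through a single saddle point. The forecaster reasoned that the transition state would be early, because the leading bond would form early and the other would still be unmade. The forecaster judged that the methyl group on C4 would hinder C9-C4 somewhat. It reasoned that the bromine on C6 would be remote from both forming bonds, and it guessed a barrier height from these points.

The level is B3LYP-D3(BJ)/def2-SVP in the gas phase, the energies are given in electronic energy and a barrier is counted from the complex of the two partners, unless something else is named. The transition state computed for this step is the endo one. Endo and exo go by the alkene's methyl group here, and not by its thioether group. By bond order is meant the Wiberg bond order in the IAO basis.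

For the atom pairs C9-C4 and O8-C1, 2% into the stretch of the path in which the bonds change, the electronic energy at B3LYP-D3(BJ)/def2-SVP in the gas phase stands at 9.4 kcal/mol above the complex of the two partners; C9-C4 is 2.54 Å long (bond order 0.09), O8-C1 is 2.76 Å long (0.03).

Where does the transition state lie on this path? The transition state lies at 34% of the stretch of the path in which the bonds change. The blind forecast that the transition state would be early holds: the two forming bonds have made 34% of their change in bond order at the transition state, on average: by that measure (under 40% early, over 60% late) it is early; where it lies on the way, in per cent of the stretch, is another measure.

Which of C9-C4 and O8-C1 changes ahead of the other along the path? The blind forecast that O8-C1 would change before C9-C4 along the path does not hold: along the path C9-C4 changes before O8-C1. C9-C4 reaches half of its change at 32% of the stretch of the path in which the bonds change, and O8-C1 reaches half of its change at 71% of that stretch.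

How high is the saddle point? The calculation arrives at a barrier of 23.9 kcal/mol at ωB97M-V/def2-TZVP//B3LYP-D3(BJ)/def2-SVP in the gas phase, in electronic energy, above the complex of the two partners. Beside it stands a barrier of 19.0 kcal/mol at B3LYP-D3(BJ)/def2-SVP in the gas phase, in electronic energy, above the complex of the two partners. The blind forecast of 17.0 kcal/mol for the barrier in electronic energy above the complex of the two partners at B3LYP-D3(BJ)/def2-SVP in the gas phase turned out 2.0 kcal/mol too low, which counts as a hit.

Regarding the overall shape of the path, the blind forecast that the path would run in one stage holds: the path has a single stage.

The same two atom pairs, C9-C4 and O8-C1, are the ones to read once more: 98% into the stretch of the path in which the bonds change, the electronic energy at B3LYP-D3(BJ)/def2-SVP in the gas phase stands at 6.2 kcal/mol below the complex of the two partners; C9-C4 is 1.55 Å long (bond order 0.97), O8-C1 is 1.58 Å long (0.83). The path goes on beyond the point at 98% of that stretch: the energy there is still 16.6 kcal/mol above the minimum at the product end of the path. The step has a -22.8 kcal/mol reaction energy at B3LYP-D3(BJ)/def2-SVP in the gas phase, in electronic energy, between the minima at the two ends of the path.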